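`CC(C)(C1CC1)[c:2]1[n:8][s:7][c:3](=O)[o:1]1`

Let us start with what is on the board. We have a five-membered ring holding one oxygen, one nitrogen, one sulfur and two carbons, and a carbonyl oxygen hangs off one of those carbons. C2 sits between O1 and N8 and carries a quaternary carbon, which bears two methyl groups and a cyclopropyl ring. C3 sits between O1 and S7 and holds the carbonyl oxygen. N8 is joined to S7.

The reaction we write is `CC(C)(C1CC1)[c:2]1[n:8][s:7][c:3](=O)[o:1]1>>CC(C)(C1CC1)[C:2]#[N+:8][S-:7].O=[C:3]=[O:1]`. As drawn, from left to right, this step is a loss of carbon dioxide from a 1,3,4-oxathiazol-2-one to a nitrile sulfide. Reading the two sides, C2-O1 breaks and S7-C3 breaks. C3-O1 rises to a double bond, and C2-N8 is drawn triple on the right.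

How high is the saddle point between these two ends? And when somebody quotes "the barrier", which number do they mean?

Let us fix the convention: barriers are counted from the reactant at its lowest located minimum; unless something else is named they are given in electronic energy, in the gas phase, at ωB97M-V/def2-TZVP//B3LYP-D3(BJ)/def2-SVP. The calculation finds a barrier of 37.9 kcal/mol in electronic energy above the reactant at its lowest located minimum at ωB97M-V/def2-TZVP//B3LYP-D3(BJ)/def2-SVP in the gas phase.

Now we walk along the kinds of energy, one line on the board for each. The first line is a barrier of 35.9 kcal/mol in electronic energy with zero-point energy above the reactant at its lowest located minimum at ωB97M-V/def2-TZVP//B3LYP-D3(BJ)/def2-SVP in the gas phase. The second line is a barrier of 36.4 kcal/mol in enthalpy above the reactant at its lowest located minimum at ωB97M-V/def2-TZVP//B3LYP-D3(BJ)/def2-SVP in the gas phase.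

The free energy of activation is the difference in Gibbs energy between the transition state and the starting state, the quantity that enters the rate constant in transition state theory.

The third line is a barrier of 35.4 kcal/mol in free energy (harmonic, 1 atm) above the reactant at its lowest located minimum at ωB97M-V/def2-TZVP//B3LYP-D3(BJ)/def2-SVP in the gas phase. The fourth line is a barrier of 35.4 kcal/mol in free energy (low modes after Grimme, 1 atm) above the reactant at its lowest located minimum at ωB97M-V/def2-TZVP//B3LYP-D3(BJ)/def2-SVP in the gas phase. For the standard state we write a barrier of 35.4 kcal/mol in free energy (harmonic, 1 M) above the reactant at its lowest located minimum at ωB97M-V/def2-TZVP//B3LYP-D3(BJ)/def2-SVP in the gas phase. With both choices made, we have a barrier of 35.4 kcal/mol in free energy (low modes after Grimme, 1 M) above the reactant at its lowest located minimum at ωB97M-V/def2-TZVP//B3LYP-D3(BJ)/def2-SVP in the gas phase. Back at the geometry's own level, going from electronic energy to free energy (low modes after Grimme, 1 M) at B3LYP-D3(BJ)/def2-SVP in the gas phase lowers the barrier, counted from the reactant at its lowest located minimum, by 2.5 kcal/mol.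

What happens when we keep the geometries and change only the level? On the geometries optimised at B3LYP-D3(BJ)/def2-SVP, the saddle point's and those of the minima on both sides, the barrier in electronic energy above the reactant at its lowest located minimum in the gas phase comes to 31.6 kcal/mol at B3LYP-D3(BJ)/def2-SVP, 37.5 kcal/mol at PBE0-D3(BJ)/def2-SVP, 37.9 kcal/mol at PBE0-D3(BJ)/def2-TZVP and 37.9 kcal/mol at ωB97M-V/def2-TZVP. Two shifts go beside that line. Set against B3LYP-D3(BJ)/def2-SVP, PBE0-D3(BJ)/def2-SVP//B3LYP-D3(BJ)/def2-SVP raises the barrier, counted from the reactant at its lowest located minimum, by 5.9 kcal/mol, both in electronic energy in the gas phase. Set against B3LYP-D3(BJ)/def2-SVP, PBE0-D3(BJ)/def2-TZVP//B3LYP-D3(BJ)/def2-SVP raises the barrier, counted from the reactant at its lowest located minimum, by 6.3 kcal/mol, both in electronic energy in the gas phase.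

Where does the step lead? The step has an 8.1 kcal/mol reaction energy in electronic energy between the minima at the two ends of the path at B3LYP-D3(BJ)/def2-SVP in the gas phase. The path carries a 15.1 kcal/mol reaction energy in electronic energy between the minima at the two ends of the path at ωB97M-V/def2-TZVP//B3LYP-D3(BJ)/def2-SVP in the gas phase.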